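`N[C:1](N)=[N:5]O.C/[CH:8]=[CH:2]\N`

Start with the ring of four reacting atoms in which the bonds change at the saddle point: C1, N5, C2 and C8, in this reaction as drawn: `N[C:1](N)=[N:5]O.C/[CH:8]=[CH:2]\N>>C[C@@H:8]1[C:1](N)(N)[N:5](O)[C@@H:2]1N`. The steps classed with this one are steps that start from two molecules, taken from a public data set and computed anew; they share one pattern of bonds with it: a carbon-carbon bond forms, a carbon-nitrogen bond forms, a carbon-carbon double bond becomes a single bond and a carbon-nitrogen double bond becomes a single bond. The sorting looks at the changing bonds and at which of them share an atom, at nothing beyond in the molecules; the members hold up to 10 non-hydrogen atoms.

What are the two molecules in front of you? In the left one, a carbon, C1, carries two amino groups and a double bond to N5, and N5 carries a hydroxyl group. The right one is an alkene with its double bond between C8 and C2. C8 bears a methyl group and one hydrogen, C2 bears an amino group and one hydrogen, and the drawing places the methyl and amino groups cis across that double bond.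

Which atoms pair up? C8-C1 forms between the methyl-bearing carbon and the carbon with the two amino groups. C2-N5 forms between the amino-bearing carbon and the nitrogen with the hydroxyl group. And the two double bonds? C2-C8 drops to a single bond, and C1-N5 drops to a single bond.

What is new in the product? You now have a saturated ring through C1, N5, C2 and C8. Each of the two carbons C1 and C2 now bears at least two amino or ring-nitrogen neighbours in its own way: C1 has two amino groups and N5, C2 has one amino group and N5. C2 and C8 are drawn as stereocentres.

B3LYP-D3(BJ)/def2-SVP for energies, geometries and harmonic frequencies alike, ideal gases at 298.15 K and 1 atm each; in this class two molecules meet at the saddle point, and barriers count from the separated molecules. The Gibbs free energy of activation is the electronic barrier plus the changes in zero-point energy and thermal enthalpy, plus the entropy term, which is minus the temperature times the change in entropy. In free energy the barrier of this step reads 63.3 kcal/mol, in electronic energy 49.8 kcal/mol: they differ by the correction, +13.5 kcal/mol. At the saddle point the two partners travel and tumble as one body; the free motion that is lost shows in the entropy term, +13.8 kcal/mol by itself. Counted over 82 of the class's steps, the correction has a median of +13.4 kcal/mol; the middle four fifths reach from +12.1 kcal/mol to +14.4 kcal/mol; the step told here lies inside that range. To estimate a further step of this class, add 13.4 kcal/mol to its electronic barrier and expect to be within 1.3 kcal/mol, as for at least four in five counted steps. Applied here the rule yields 63.2 kcal/mol, the calculation 63.3 kcal/mol; that leaves 0.1 kcal/mol, which is inside the margin.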